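`c1coc([C:2]#[C:8][CH2:4][S:7][CH:9]=[CH2:1])c1`

A furan ring sits on C2, one end of the alkyne; the other end, C8, carries the methylene carbon C4. Sulfur S7 joins C4 to a vinyl group, with C9 bonded to sulfur and C1 at the terminal position.

What do these groups do in the step? The reaction as drawn is `c1coc([C:2]#[C:8][CH2:4][S:7][CH:9]=[CH2:1])c1>>c1coc([C:2]([CH2:1][CH:9]=[S:7])=[C:8]=[CH2:4])c1`. C1-C2 forms and S7-C4 breaks. C9-S7 and C4-C8 rise to double bonds, C2-C8 drops from a triple to a double bond and C1-C9 drops to a single bond. At the transition state the reacting atoms form a ring of six atoms.

As drawn, from left to right, this step is a propargyl Claisen-type [3,3]-sigmatropic rearrangement to an allene.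

How high a barrier could one read off these structures? The forecaster reasoned that a sulfur link and a weak breaking carbon-sulfur bond should keep the barrier under that of the oxygen analogue. It thought the furyl ring on C2 would ease the climb slightly.

And how much energy should the step release? The forecaster expected the product to pay for its allene and its weak thiocarbonyl pi bond. It reasoned that trading a carbon-sulfur single bond and an alkyne pi bond for a carbon-carbon single bond and a thiocarbonyl pi bond should still release energy.

Now for the energies themselves. From here on, unless the sentence names something else, read every energy as electronic energy at ωB97M-V/def2-TZVP on geometries from B3LYP-D3(BJ)/def2-SVP in the gas phase and every barrier as measured from the reactant at its lowest located minimum. The calculation arrives at a barrier of 28.4 kcal/mol in electronic energy above the reactant at its lowest located minimum at ωB97M-V/def2-TZVP//B3LYP-D3(BJ)/def2-SVP in the gas phase. The blind forecast of 26.0 kcal/mol for the barrier in electronic energy above the reactant at its lowest located minimum at ωB97M-V/def2-TZVP//B3LYP-D3(BJ)/def2-SVP in the gas phase came out 2.4 kcal/mol too low.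

What becomes of that figure as the kind of energy changes? Zero-point energy gives a barrier of 27.7 kcal/mol in electronic energy with zero-point energy above the reactant at its lowest located minimum at ωB97M-V/def2-TZVP//B3LYP-D3(BJ)/def2-SVP in the gas phase. Enthalpy comes next, with a barrier of 27.0 kcal/mol in enthalpy above the reactant at its lowest located minimum at ωB97M-V/def2-TZVP//B3LYP-D3(BJ)/def2-SVP in the gas phase.

Free energy needs one further choice. The standard state of a free energy names the reference concentration of the species, a fixed pressure for a gas and a fixed molarity for a dissolved species. With harmonic modes, the saddle point stands at a barrier of 29.8 kcal/mol in free energy (harmonic, 1 atm) above the reactant at its lowest located minimum at ωB97M-V/def2-TZVP//B3LYP-D3(BJ)/def2-SVP in the gas phase. Moving to the molar standard state brings a barrier of 29.8 kcal/mol in free energy (harmonic, 1 M) above the reactant at its lowest located minimum at ωB97M-V/def2-TZVP//B3LYP-D3(BJ)/def2-SVP in the gas phase. Treating the low modes differently brings a barrier of 28.9 kcal/mol in free energy (low modes after Grimme, 1 atm) above the reactant at its lowest located minimum at ωB97M-V/def2-TZVP//B3LYP-D3(BJ)/def2-SVP in the gas phase. Its molar counterpart is a barrier of 28.9 kcal/mol in free energy (low modes after Grimme, 1 M) above the reactant at its lowest located minimum at ωB97M-V/def2-TZVP//B3LYP-D3(BJ)/def2-SVP in the gas phase.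

From where is the count made? Every barrier so far starts at the reactant at its lowest located minimum. The minimum at the reactant end of the path is a starting point of its own, and from it the climb comes to a barrier of 27.9 kcal/mol in electronic energy above the minimum at the reactant end of the path at ωB97M-V/def2-TZVP//B3LYP-D3(BJ)/def2-SVP in the gas phase.

Where does the step lead? The calculation finds a reaction energy that comes to -5.9 kcal/mol in electronic energy between the reactant and the product, each at its lowest located minimum at ωB97M-V/def2-TZVP//B3LYP-D3(BJ)/def2-SVP in the gas phase. The blind forecast of -6.0 kcal/mol for the reaction energy in electronic energy between the reactant and the product, each at its lowest located minimum at ωB97M-V/def2-TZVP//B3LYP-D3(BJ)/def2-SVP in the gas phase came out 0.1 kcal/mol too low, which counts as a hit. The path has a reaction energy that comes to -5.5 kcal/mol in electronic energy between the minima at the two ends of the path at ωB97M-V/def2-TZVP//B3LYP-D3(BJ)/def2-SVP in the gas phase. The step shows a reaction energy that comes to -7.6 kcal/mol in electronic energy between the minima at the two ends of the path at B3LYP-D3(BJ)/def2-SVP in the gas phase.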